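Two carbon-carbon bonds have to be made in `C[Si](C)(C)/[CH:8]=[CH:9]/[CH:6]=[CH2:5].N#C[C:7]#[C:1]C#N>>C[Si](C)(C)[C@@H:8]1[CH:9]=[CH:6][CH2:5][C:7](C#N)=[C:1]1C#N`: C5-C7 and C8-C1. No bond has to be broken outright, but the bonding shifts across the drawn structures: C5-C6 and C9-C8 each drop to a single bond, C6-C9 rises to a double bond, and C7-C1 goes from a triple bond to a double bond. The trimethylsilyl group stays on C8, the two cyano groups stay on C1 and C7, and the product carries a six-membered ring made of C8, C9, C6, C5, C7 and C1. The step drawn here, read from left to right, is a Diels-Alder reaction with an alkyne as the dienophile.

A chemist planning this reaction asks for the barrier, and one saddle point can answer with several numbers. Which kind of energy is being quoted? From which starting point is it counted? How far apart do the answers lie?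

Begin with the bare energy of the structures. What follows is electronic energy at ωB97M-V/def2-TZVP on geometries from B3LYP-D3(BJ)/def2-SVP in the gas phase, with each barrier counted from the separated molecules, wherever nothing else is named. For this step the calculation gives a 15.3 kcal/mol barrier above the separated molecules, in electronic energy at ωB97M-V/def2-TZVP//B3LYP-D3(BJ)/def2-SVP in the gas phase.

Now let the molecules vibrate. Zero-point motion brings us to a 16.4 kcal/mol barrier above the separated molecules, in electronic energy with zero-point energy at ωB97M-V/def2-TZVP//B3LYP-D3(BJ)/def2-SVP in the gas phase. Enthalpy comes next, with a 15.7 kcal/mol barrier above the separated molecules, in enthalpy at ωB97M-V/def2-TZVP//B3LYP-D3(BJ)/def2-SVP in the gas phase.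

The next quantity is the one that goes into a rate: the gap between the saddle point and the starting state once heat and molecular motion at a set temperature are counted in. The calculation puts that number at a 28.2 kcal/mol barrier above the separated molecules, in free energy (harmonic, 1 atm) at ωB97M-V/def2-TZVP//B3LYP-D3(BJ)/def2-SVP in the gas phase. Handling the low vibrations differently, it arrives at a 28.7 kcal/mol barrier above the separated molecules, in free energy (low modes after Grimme, 1 atm) at ωB97M-V/def2-TZVP//B3LYP-D3(BJ)/def2-SVP in the gas phase. The standard state is the last thing to change. With the harmonic treatment, that change leads to a 26.3 kcal/mol barrier above the separated molecules, in free energy (harmonic, 1 M) at ωB97M-V/def2-TZVP//B3LYP-D3(BJ)/def2-SVP in the gas phase. With the Grimme treatment, it leads to a 26.8 kcal/mol barrier above the separated molecules, in free energy (low modes after Grimme, 1 M) at ωB97M-V/def2-TZVP//B3LYP-D3(BJ)/def2-SVP in the gas phase.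

All of those counts begin at the separated molecules. The two partners also form a complex at the reactant end of the path, and that minimum is a starting point of its own. Counted from there, the step shows a 17.4 kcal/mol barrier above the complex of the two partners, in electronic energy at ωB97M-V/def2-TZVP//B3LYP-D3(BJ)/def2-SVP in the gas phase. The same starting point in free energy gives a 21.1 kcal/mol barrier above the complex of the two partners, in free energy (harmonic, 1 atm) at ωB97M-V/def2-TZVP//B3LYP-D3(BJ)/def2-SVP in the gas phase. Grimme's handling of the low modes gives a 19.7 kcal/mol barrier above the complex of the two partners, in free energy (low modes after Grimme, 1 atm) at ωB97M-V/def2-TZVP//B3LYP-D3(BJ)/def2-SVP in the gas phase.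

That leaves the question of where the step leads. The path ends with a reaction energy of -71.3 kcal/mol between the minima at the two ends of the path, in electronic energy at ωB97M-V/def2-TZVP//B3LYP-D3(BJ)/def2-SVP in the gas phase. The step also shows a reaction energy of -65.9 kcal/mol between the minima at the two ends of the path, in electronic energy at B3LYP-D3(BJ)/def2-SVP in the gas phase.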